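I have the step in front of me: `Cc1ccc(Nc2nc(-c3ccncc3)c(C[OH:2])s2)cc1.Cn1cc[n+:5]([C:6](C)=O)c1.C[C:9](=O)[O-:7]>>Cc1ccc(Nc2nc(-c3ccncc3)c(C[O:2][C:6](C)=O)s2)cc1.C[C:9](=O)[OH:7].Cn1cc[n:5]c1`.

O2-C6 has to form. H2-O7 has to form. C6-N5 has to break. O2-H2 has to break. As drawn, the step is an acyl transfer from an acyl imidazolium ion to an alcohol, with a carboxylate taking the proton.

Now I read what stands around those atoms. O2 is the hydroxyl oxygen of the substrate, and H2 is its hydrogen. O2 sits on a methylene group. That methylene group sits on a five-membered ring holding sulfur and nitrogen, and the neighbouring ring carbon carries a pyridine ring. C6 is the carbonyl carbon of the acetyl methylimidazolium. It bears a methyl group and a doubly bonded oxygen, and it is joined to N5. N5 belongs to a five-membered ring and is drawn with a formal positive charge. The other nitrogen of that ring carries a methyl group. O7 is an oxygen of the acetate, drawn with the negative charge, and C9 is its carboxylate carbon. In the products, O2 bears the acetyl group, O7 bears the former H2, and N5 is neutral.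

C6 trades N5 for O2. H2 trades O2 for O7. I now have three questions. At the transition state, how long is C6-N5? How close is O2 to C6? Where does H2 stand between O2 and O7?

I begin with the bond that breaks at C6. The calculation yields a C6-N5 length of 1.46 Å at the start of the path and C6-N5 at 1.51 Å at the saddle. On the oxygen side of C6, I note O2-C6 of length 1.97 Å in the transition structure and O2-C6 at 1.37 Å at the product end of the path.

Now H2. I set O2-H2 at 0.99 Å at the reactant end beside O2-H2 of length 1.25 Å at the saddle point. On its other side I see H2-O7 at 1.17 Å in the transition state and H2-O7 at 0.98 Å at the product end.

Next come the bond orders, where the bond orders are Wiberg values, taken from GFN2-xTB. The two bonds at C6 carry an O2-C6 bond order of 0.31 in the transition structure and a C6-N5 bond order of 0.83. The two bonds at H2 carry an O2-H2 bond order of 0.34 and an H2-O7 bond order of 0.48. In the acetate I find a C9-O7 bond order of 1.33.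

How high is the barrier, and where does the step end? I need the terms for that. The neural network potential OrbMol v2 yielded both energies and geometries. The potential approximates ωB97M-V with def2-TZVPD. Electronic energies were corrected by a small network trained on like steps at the potential's target DFT level. For the energies, gas-phase electronic energy is meant, counted from the minimum on the reactant side; at the reactant end the molecules form one complex. The calculation gives a barrier of 7.4 kcal/mol. For the whole step I have a reaction energy of -13.2 kcal/mol between the minima at either end, with the products together as one complex. The start is one located arrangement of the partners, in one conformer, which need not be the lowest. Zero-point energy is not part of the electronic energies, while a hydrogen moves in this step. The path ends with the imidazole off the carbon, and a shallow adduct in between cannot be ruled out at the reference level.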